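`C[Si](C)(C)[CH:7]=[N+:2]=[N-:6].FC(F)[C:1]#[CH:5]`

Ring to keep in view: five atoms, C7, N2 and N6 from the diazo compound, C1 and C5 from the alkyne. The reaction as drawn: `C[Si](C)(C)[CH:7]=[N+:2]=[N-:6].FC(F)[C:1]#[CH:5]>>C[Si](C)(C)[C@@H:7]1[N:2]=[N:6][C:1](C(F)F)=[CH:5]1`. The diazo compound is a chain of three atoms. C7 carries one hydrogen and a trimethylsilyl group and is double-bonded to N2, the central nitrogen, which has the formal plus charge. N6 is the terminal nitrogen, with the formal minus charge and no substituent. The other molecule is a terminal alkyne: C5 carries a hydrogen, C1 carries a difluoromethyl group, and a triple bond joins the two. Note to self, watch which end goes where: C7-C5 forms at the hydrogen-bearing alkyne carbon, and N6-C1 forms at the carbon with the difluoromethyl group. C7-N2 drops to a single bond, and C5-C1 goes from triple to double. The two new bonds close an uncharged five-membered ring, in which C7 is a saturated carbon bearing its hydrogen and the trimethylsilyl group.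

48 reactions that we have computed ourselves make up a card (the numbers of one class's reactions, counted together) of this reaction's class: each is, as drawn, a 1,3-dipolar cycloaddition of a diazo compound to an alkyne; these reactions all pair a diazo compound with a terminal alkyne; the card takes, of each reaction, the path that bonds the substituted carbon of the alkyne to the nitrogen end of the dipole. The card's members are told apart by the group on the diazo carbon and the group on the triple bond; no other drawn feature differs among them. At ωB97M-V/def2-TZVP//B3LYP-D3(BJ)/def2-SVP in the gas phase, all energies are electronic; a barrier counts from the separated molecules. Eight of ten barriers of the card lie between 11.1 kcal/mol and 18.4 kcal/mol; the median is 15.1 kcal/mol. On its own members, one left out at a time, the card's estimate errs by 2.2 kcal/mol on the mean and stays within two kcal/mol for 44% of them. For this reaction the estimate, the median of the other members, is 15.2 kcal/mol. Computed for this reaction itself, the barrier is 13.1 kcal/mol. Against the card's middle eight tenths this barrier lies inside the span. The estimate is 2.1 kcal/mol too high; this miss is about as large as the card's mean error, 2.2 kcal/mol. At the saddle point, C7-C5: between 2.15 Å and 2.25 Å in eight of ten of the card's reactions, 2.21 Å by the card's estimate, 2.20 Å in the calculation; N6-C1: between 2.30 Å and 2.54 Å in eight of ten of the card's reactions, 2.39 Å by the card's estimate, 2.33 Å in the calculation.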